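Let us start with what is drawn on the board, `c1ccc([C:2]([CH2:7][O:6][CH:4]=[CH2:1])=[CH2:5])nc1`. C2 carries the pyridyl ring, the terminal methylene C5 and the methylene C7, and C7 is bonded to the ether oxygen O6. On the other side of O6 sits a plain vinyl group, C4 and C1, with nothing but hydrogens on it. To reach `c1ccc([C:2](=[CH2:7])[CH2:5][CH2:1][CH:4]=[O:6])nc1`, C1-C5 forms and O6-C7 breaks. C4-O6 rises to a double bond and C7-C2 rises to a double bond. C1-C4 drops to a single bond and C2-C5 drops to a single bond. The six reacting atoms make up the ring at the saddle point, and its shape here is a boat.

How high would we put this from the structures alone? The forecaster reasoned that the pyridyl group on C2 should stabilise the allyl fragment as it comes apart (probably a mistake, since a group on the middle carbon cannot delocalise an allyl charge or radical), and that this should take something off the barrier of an unsubstituted parent. It reasoned that the bare vinyl end would offer no further help. The boat arrangement was expected to cost extra against a chair, so the forecaster assumed a penalty on top. For the reaction energy, the forecaster argued that gaining a carbonyl group should release a good deal of energy. It mistakenly thought that the new alkene next to the pyridine ring would add to that, though this alkene only replaces one already conjugated with the ring in the reactant.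

Now we need a convention for the energies: what follows is electronic energy at ωB97M-V/def2-TZVP on geometries from B3LYP-D3(BJ)/def2-SVP in the gas phase wherever nothing else is named, with each barrier counted from the reactant at its lowest located minimum. For this saddle point we then write down a 36.0 kcal/mol barrier in electronic energy above the reactant at its lowest located minimum at ωB97M-V/def2-TZVP//B3LYP-D3(BJ)/def2-SVP in the gas phase. On the height of the climb, the blind forecast of 34.0 kcal/mol for the barrier in electronic energy above the reactant at its lowest located minimum at ωB97M-V/def2-TZVP//B3LYP-D3(BJ)/def2-SVP in the gas phase came out 2.0 kcal/mol too low, which counts as a hit. The blind forecast of -21.0 kcal/mol for the reaction energy in electronic energy between the separate, relaxed molecules of the two sides at ωB97M-V/def2-TZVP//B3LYP-D3(BJ)/def2-SVP in the gas phase came out 3.5 kcal/mol too low.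

The starting point of the count comes next. Counting from the other zero, we get a 34.4 kcal/mol barrier in electronic energy above the minimum at the reactant end of the path at ωB97M-V/def2-TZVP//B3LYP-D3(BJ)/def2-SVP in the gas phase.

Then the level of theory, on the same geometries. Keeping the structures of the saddle point and of the minima on both sides as B3LYP-D3(BJ)/def2-SVP gave them, the barrier in electronic energy above the reactant at its lowest located minimum in the gas phase is 31.2 kcal/mol at B3LYP-D3(BJ)/def2-SVP, 29.1 kcal/mol at B3LYP-D3(BJ)/6-31G(d), 34.4 kcal/mol at PBE0-D3(BJ)/def2-SVP, 32.6 kcal/mol at PBE0-D3(BJ)/def2-TZVP and 36.0 kcal/mol at ωB97M-V/def2-TZVP. Against the geometry's own level, going from B3LYP-D3(BJ)/def2-SVP to B3LYP-D3(BJ)/6-31G(d)//B3LYP-D3(BJ)/def2-SVP, in electronic energy in the gas phase, lowers the barrier, counted from the reactant at its lowest located minimum, by 2.2 kcal/mol. With the other functional, going from B3LYP-D3(BJ)/def2-SVP to PBE0-D3(BJ)/def2-SVP//B3LYP-D3(BJ)/def2-SVP, in electronic energy in the gas phase, raises the barrier, counted from the reactant at its lowest located minimum, by 3.1 kcal/mol. And finally, going from B3LYP-D3(BJ)/def2-SVP to PBE0-D3(BJ)/def2-TZVP//B3LYP-D3(BJ)/def2-SVP, in electronic energy in the gas phase, raises the barrier, counted from the reactant at its lowest located minimum, by 1.3 kcal/mol.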